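Ethyl member: `CC/[C:7](C)=[S+:4]/[O-:6].C[C:3]#[C:9]Br>>CC[C@@:7]1(C)[S:4][O:6][C:3](C)=[C:9]1Br`. Pentafluorophenyl member: `C/[C:7](c1c(F)c(F)c(F)c(F)c1F)=[S+:4]\[O-:6].C[C:3]#[C:9]Br>>C[C@@:7]1(c2c(F)c(F)c(F)c(F)c2F)[S:4][O:6][C:3](C)=[C:9]1Br`.

The pair shown is made of two reactions of a single class: from left to right as drawn, a 1,3-dipolar cycloaddition of a sulfine (a thiocarbonyl oxide) to an alkyne each time.

One change separates the two drawings: the group on C7, an ethyl group in the ethyl member and a pentafluorophenyl group in the pentafluorophenyl member. Left-hand side of each: a sulfine and an alkyne. In the sulfine, C7 carries a methyl group and the varied group and is double-bonded to S4, which has a positive formal charge; S4 is bonded to O6, which has a negative formal charge. In the alkyne, C3 and C9 are triple-bonded, C3 has a methyl group and C9 a bromine. Right-hand side of each: one molecule, a five-membered ring running C7, S4, O6, C3, C9, with no formal charges. Two bonds form: C7-C9 and O6-C3. They join the two ends of the sulfine's three-atom chain, C7 and O6, to the two alkyne carbons. No bond is gone outright as drawn. C7-S4 drops to a single bond. C9-C3 drops to a double bond, now inside the ring. The varied group sits directly on C7, an atom whose bonds change, on both sides: on the left at the sulfine carbon, on the right at the ring carbon that carries the new C7-C9 bond. The ethyl group is attached through its methylene carbon, the pentafluorophenyl group through one carbon of its own six-membered ring; its five fluorines stand on the other five carbons of that ring.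

Structures are not part of the comparison: reactants and products are those optimised at B3LYP-D3(BJ)/def2-SVP for both levels; reaction energies are ranked with their signs, the more negative being the lower, and not ranked at 1.0 kcal/mol or less apart; only the level changes; the reaction energies stay electronic and in the gas phase; right-hand side less left-hand side, taken between the separate, relaxed molecules of the two sides: that is either member's reaction energy. The ethyl member has a reaction energy of -66.4 kcal/mol at B3LYP-D3(BJ)/def2-SVP, the pentafluorophenyl member one of -62.4 kcal/mol, so that the ethyl member lies 4.0 kcal/mol lower. The reaction energies at ωB97M-V/def2-TZVP are -55.9 kcal/mol (the ethyl member) and -53.6 kcal/mol (the pentafluorophenyl member): the ethyl member is lower in reaction energy by 2.3 kcal/mol. On paper, the pentafluorophenyl member's reaction forwards and the ethyl member's backwards add up to an exchange, whose energy is the pentafluorophenyl member's reaction energy less the ethyl member's. From B3LYP-D3(BJ)/def2-SVP to ωB97M-V/def2-TZVP, +10.5 kcal/mol is the shift of the ethyl member's reaction energy and +8.8 kcal/mol that of the pentafluorophenyl member's; the difference was +4.0 kcal/mol and becomes +2.3 kcal/mol: a change of 1.7 kcal/mol. For 566 pairs from 461 reactions of the class, 0.6 kcal/mol is the median size of a difference's change, 11.6 kcal/mol that of a reaction energy's shift; in eight pairs out of ten the change is 1.8 kcal/mol or less; ranking is possible at B3LYP-D3(BJ)/def2-SVP for 435 pairs: at ωB97M-V/def2-TZVP the ranking comes out the same in 374, opposite in none, too close to call in 61; this pair was itself counted. In the case of one more pair from this class, the difference at B3LYP-D3(BJ)/def2-SVP is kept as the estimate at ωB97M-V/def2-TZVP, with 1.8 kcal/mol either way covering eight cases out of ten; in 374 of the 435 ranked pairs the lower member stays the same; one reaction energy alone shifts by 11.6 kcal/mol in the median, at least double the 0.6 kcal/mol of a difference; agreement between the two settings is counted; the accuracy of either level is a separate matter. In this pair the difference changes by 1.7 kcal/mol, within the rule's 1.8 kcal/mol; and the ethyl member keeps the lower reaction energy from B3LYP-D3(BJ)/def2-SVP to ωB97M-V/def2-TZVP.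

How often such an estimate holds was counted on some computed cases of the class; for further cases it may hold less often.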